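Which bonds change in this step, `CC(C)(C)[NH2+:3][BH3-:5].C[C:6](C(F)(F)F)=[O:1]>>CC(C)(C)[NH:3][BH2:5].C[C@@H:6](C(F)(F)F)[OH:1]`, and how high is its barrier?

Good place to begin, so let us start with what has to be made and broken. Two bonds have to form, H3-O1 and H5-C6, and two have to break, H3-N3 and B5-H5.

Now take the structures one at a time. In `CC(C)(C)[NH2+:3][BH3-:5]`, N3 is joined to a tert-butyl group, to B5, to H3 and to a second hydrogen that carries no label. B5 holds H5 and two other hydrogens. As drawn, N3 bears a formal positive charge and B5 a formal negative one.

The other reactant, `C[C:6](C(F)(F)F)=[O:1]`, has C6 joined to a methyl group and a trifluoromethyl group, with a double bond from C6 to O1. Neither C6 nor O1 holds a hydrogen yet. Each end of that double bond takes one: H5 passes from B5 to C6, and H3 passes from N3 to O1. C6-O1 drops to a single bond.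

Look next at the right side. In `CC(C)(C)[NH:3][BH2:5]`, N3 is still joined to B5 and to the tert-butyl group, and it keeps its unnamed hydrogen. B5 keeps its two other hydrogens, and neither atom bears a formal charge as drawn. The second product, `C[C@@H:6](C(F)(F)F)[OH:1]`, is an alcohol: O1 now carries the former H3, and C6 carries the methyl group, the trifluoromethyl group, the former H5 and O1, four different groups, with one configuration drawn at that centre.

The bonds named at the start all change in the same step, with a single saddle point between the two sides. Now for the height of that saddle point.

No structure was relaxed in a solvent: each number there rests on single points at the gas-phase geometries and is set against the gas phase; energies are electronic, at B3LYP-D3(BJ)/def2-SVP, the barrier counted from the complex of the two partners; 0.5 kcal/mol or less counts as about the same. For this step the calculation finds a barrier of 5.0 kcal/mol in the gas phase. In the conductor-like model acetonitrile raises the barrier by 2.0 kcal/mol and toluene raises it by 1.1 kcal/mol. In SMD acetonitrile raises the barrier by 3.6 kcal/mol and toluene raises it by 1.5 kcal/mol. For acetonitrile SMD leaves the barrier 1.6 kcal/mol above the conductor-like model's, the larger of the two gaps between the models. Charges are IAO charges. The named atoms are N3 and B5 of the nitrogen-boron unit, C6 and O1 of the carbonyl group, and the two hydrogens H5 and H3; at them H3-N3 and B5-H5 break, H3-O1 and H5-C6 form, and C6-O1 drops to a single bond. At the transition state the named atoms bear 0.13 e less charge, signs aside, than at the reactant end of the path. In every 100 steps computed alike whose named atoms bear over 0.10 e less charge, signs aside, at the transition state, acetonitrile in the conductor-like model lowers the barrier in 31, raises it in 34 and leaves it about the same in 35: this step belongs to the 34 with the higher barrier; in SMD acetonitrile raises this step's barrier.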